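The bonds to be made and broken in `C[C:10]([CH3:3])=[CH:5][CH-:9][N+:8]#[C:4]C(F)F>>C[C:10](=[CH2:3])/[CH:5]=[CH:9]\[N:8]=[CH:4]\C(F)F` are H3-C4, which forms, and H3-C3, which breaks. As drawn, from left to right, this step is a [1,6] shift of hydrogen from a methyl group, cis to the dipole on the far carbon of the vinyl group, to the nitrile carbon of a C-vinyl nitrile ylide, giving a 2-azatriene. In the reactant `C[C:10]([CH3:3])=[CH:5][CH-:9][N+:8]#[C:4]C(F)F`, C3 is a methyl carbon bonded to C10, and it bears H3 and two further hydrogens. C10 bears a second methyl group and is drawn with a double bond to C5. A single bond joins C5 to C9, which bears one hydrogen and the formal negative charge. C9 is bonded to N8, the atom with the formal positive charge, and N8 is joined to C4 by a triple bond as drawn. C4 bears a difluoromethyl group and no hydrogen. Counting along the chain from C3 through C10, C5, C9 and N8 to C4 gives six atoms. The product `[CH2:3]=[C:10](C)/[CH:5]=[CH:9]\[N:8]=[CH:4]\C(F)F` carries no formal charges. In it, C3-C10 rises to a double bond and C3 becomes a methylene end, C10-C5 drops to a single bond, and C5-C9 rises to a double bond. C4 now bears the former H3 beside the difluoromethyl group and is doubly bonded to N8. Both barriers start from the reactant at its lowest located minimum; B3LYP-D3(BJ)/def2-SVP, gas phase, is the level of geometries, harmonic frequencies and energies alike; in this class one molecule passes through the saddle point. A barrier with zero-point energy is the electronic barrier plus the change in the energy that vibrations retain at absolute zero. In electronic energy the barrier is 13.1 kcal/mol, with zero-point energy 10.8 kcal/mol: this step's correction comes to -2.3 kcal/mol. 166 of this class's steps give a median correction of -2.2 kcal/mol; their middle four fifths span -2.5 kcal/mol to -2.0 kcal/mol; the step told here lies inside that range. The electronic barrier of a further step, lowered by 2.2 kcal/mol, estimates the barrier with zero-point energy; the margin, 0.3 kcal/mol, was enough for at least four in five counted steps. For this step the median correction gives 10.9 kcal/mol, the computed barrier 10.8 kcal/mol: a gap of 0.1 kcal/mol, inside the margin.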